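Notes to self, groups at the reacting atoms, read off the drawing of `CO/[CH:8]=[CH:3]/[CH2:6][B:7]1OCCO1>>CO[C@@H:8]([CH:3]=[CH2:6])[B:7]1OCCO1`. On the left, C8 carries a methoxy group and one hydrogen, and it is joined by a double bond to C3. C3 carries one hydrogen and is joined to C6. C6 is a methylene carbon, and it carries the boron, B7. So the three carbons form an open chain, C8, C3, C6, with oxygen at one end and boron at the other. The methoxy group and the boron-bearing methylene stand trans across the double bond, as drawn.

The boron sits in a ring of five atoms: the boron, two oxygens and two methylene carbons. The same ring appears unchanged on the right.

The step drawn here, read from left to right, is a 1,3-borotropic shift of an allylboron compound.

Now the account of the bonds. B7-C8 forms and B7-C6 breaks, so the boron moves from one end of the three-carbon chain to the other. C6-C3 rises to a double bond and C3-C8 drops to a single bond, so the double bond moves over by one position. That makes one bond formed and one broken, and the two carbon-carbon bonds change order in the same step.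

Counting neighbours helps me keep this straight. C8 goes from three neighbours to four: the methoxy oxygen, its hydrogen, C3 and now B7. C6 goes from four neighbours to three: it keeps its two hydrogens and C3, and it becomes the terminal methylene of a vinyl group. C3 has three neighbours on both sides. B7 also has three on both sides, its two ring oxygens and one carbon, and only the identity of that carbon changes.

The product `[CH2:6]=[CH:3][C@H:8](OC)[B:7]1OCCO1` therefore has a single carbon, C8, bearing four different groups: methoxy, hydrogen, vinyl and the boron ring. It is drawn with one definite configuration at that centre. Reactant and product are isomers, all hydrogens stay on their carbons, and the methoxy group stays on C8 throughout.

At B3LYP-D3(BJ)/def2-SVP in the gas phase: electronic energies, counted from the minimum at the reactant end of the path; a bond's progress is the share made of its change in Wiberg bond order between the path's two ends. The step has a barrier of 49.6 kcal/mol and a reaction energy of +10.8 kcal/mol. The saddle point in numbers: B7-C8 1.78 Å (bond order 0.55) and B7-C6 1.93 Å (bond order 0.45). There the two forming and breaking bonds have come 55% of their way on the mean; in its class, 135 steps computed alike, the median is 54% and eight of ten lie between 49% and 59%: this step lies inside that span. These steps split at their median reaction energy, +4.5 kcal/mol: the less uphill half has its saddle points at a median of 52%, the other half at 54%: 2 points apart, the less uphill half the less far along, but step by step the tie is weak (a correlation of +0.49 between reaction energy and progress; under +0.50): in this class the two halves do not part clearly; this step is of the more uphill half. Taken class by class, 154 classes computed alike: the classes' saddle points lie at a median of 26% in the third with the most downhill median reaction energies (-108.0 kcal/mol to -35.0 kcal/mol), 39% in the middle third, 51% in the third at the uphill end (-10.0 kcal/mol to +38.3 kcal/mol); this step's class, at +4.5 kcal/mol, belongs to the last third; for related steps textbooks know this direction, the more downhill the earlier the saddle point, as the Hammond postulate. A next step of this step's class has 5 points to allow for around the class's median: eight of ten or more of its steps keep within that.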